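`N/[N:8]=[C:5](O)\[C:7](N)=[CH:6]\N`

Amino groups sit on N8, C6 and C7, a hydroxyl group sits on C5, and C6 also holds one hydrogen: `N/[N:8]=[C:5](O)\[C:7](N)=[CH:6]\N>>N[N:8]1[C@H:6](N)[C:7](N)=[C:5]1O`. What changes in this step is this: a carbon-nitrogen bond forms, a carbon-carbon single bond becomes a double bond, a carbon-carbon double bond becomes a single bond and a carbon-nitrogen double bond becomes a single bond; the class of this step holds steps that start from one molecule, taken from a public data set and computed anew, that share one pattern of such changes with it. The sorting looks at the changing bonds and at which of them share an atom, at nothing beyond in the molecule; the members hold up to 9 non-hydrogen atoms. The reactant `N/[CH:6]=[C:7](N)/[C:5](O)=[N:8]\N` is an open chain in which N8 is double-bonded to C5, C5 is single-bonded to C7 and C7 is double-bonded to C6. N8 and C6 stand at its two ends, three bonds apart and unbonded to each other. The amino group on N8 puts a nitrogen-nitrogen bond at one end of the chain, and the amino group on C6 puts a second nitrogen at the other end. C5 and C7 are the inner atoms, each with one group beyond the chain. In the step, C6-N8 forms as the new bond between the two ends. C7-C6 drops to a single bond, C5-C7 rises to a double bond, and C5-N8 drops to a single bond. The product `N[C:7]1=[C:5](O)[N:8](N)[C@@H:6]1N` is a four-membered ring. Its one double bond joins C5 to C7, the two ring carbons that hold the hydroxyl group and an amino group. N8 now bears three single bonds, to C5, C6 and its amino group. C6 bears four single bonds and is a stereocentre as drawn. One level throughout, B3LYP-D3(BJ)/def2-SVP, gas phase, geometries and harmonic frequencies included; in this class one molecule passes through the saddle point; each barrier is taken from the minimum at the reactant end of the path. Vibrations keep half a quantum each even at absolute zero: the zero-point energy; its change on the way to the saddle point goes into the barrier. This step has an electronic barrier of 55.2 kcal/mol; with zero-point energy it stands at 53.4 kcal/mol: a correction of -1.8 kcal/mol. -1.3 kcal/mol is the median correction over 212 of the class's steps, and -2.0 kcal/mol to -0.8 kcal/mol holds four in five of them; the step told here lies inside that range. A margin of 0.7 kcal/mol around the electronic barrier less 1.3 kcal/mol took in at least four in five of these steps: keep it for a further step. Here: 53.9 kcal/mol with the median correction, 53.4 kcal/mol by the calculation: 0.5 kcal/mol apart, inside the margin.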